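How do I read this step from its structures, and what can its barrier tell me about a further step of the same class?

Begin with the groups at the reacting atoms, which you can read straight off the drawing: `COC(=O)[N-:6][N+:8](C)=[CH2:4].Fc1ccc([C:2]#[CH:9])cc1>>COC(=O)[N:6]1[N:8](C)[CH2:4][CH:9]=[C:2]1c1ccc(F)cc1`. The step drawn here, read from left to right, is a 1,3-dipolar cycloaddition of an azomethine imine to an alkyne.

In `COC(=O)[N-:6][N+:8](C)=[CH2:4]`, three atoms make up the reacting chain. C4 is a methylene end, doubly bonded to N8. N8 carries a methyl group and the formal positive charge. N6, bonded to N8, carries the formal negative charge and a methoxycarbonyl group, whose carbonyl carbon stands directly on that nitrogen. The partner, `Fc1ccc([C:2]#[CH:9])cc1`, is a terminal alkyne. C9 is the alkyne carbon that bears a hydrogen. C2, triply bonded to C9, bears a phenyl ring with a fluorine para to the alkyne. C4-C9 forms between the methylene end and the hydrogen-bearing alkyne carbon, and N6-C2 forms between the nitrogen with the methoxycarbonyl group and the aryl-bearing alkyne carbon. C4-N8 drops to a single bond, and C9-C2 drops to a double bond. Both formal charges are gone in `COC(=O)[N:6]1[N:8](C)[CH2:4][CH:9]=[C:2]1c1ccc(F)cc1`, where N6, N8, C4, C9 and C2 make a five-membered ring.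

The geometries are those optimised in the gas phase, and a solvent model enters by single-point energies on them; every barrier here is an electronic energy at B3LYP-D3(BJ)/def2-SVP; as its zero a barrier has the separated molecules. From a conductor-like polarizable continuum model of acetonitrile to the SMD (solvation model based on density) continuum model of acetonitrile this step's barrier goes from 3.5 kcal/mol to 2.6 kcal/mol, and the shift is -0.9 kcal/mol. Taking the 207 counted steps of the class together, the median shift of the barrier is -0.7 kcal/mol; eight of ten lie between -1.3 kcal/mol and -0.3 kcal/mol; this step, itself counted, lies within that span. With a further step of the class in view, take 0.7 kcal/mol off its barrier in the conductor-like model of acetonitrile to estimate the one in the SMD model of acetonitrile, the margin being 0.6 kcal/mol, the span's greatest distance from the median; the margin tells how well the one model's barrier can stand in for the other's, nothing on either model's accuracy; at 0.6 kcal/mol the margin is over half of the median's 0.7 kcal/mol: the rule says which way the barrier shifts rather than how far. Worked through for this step, 3.5 kcal/mol less 0.7 kcal/mol equals 2.8 kcal/mol; in the SMD model of acetonitrile the calculation finds 2.6 kcal/mol, and that leaves 0.2 kcal/mol, inside the margin; without the 0.7 kcal/mol of the rule the gap is 0.9 kcal/mol.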